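The forecaster's first thought on seeing `C[C:7]1(C)[CH:2]=[CH:9][C:3](c2ccccc2)=[CH:5][S:1]1>>C[C:7](C)=[CH:2]/[CH:9]=[C:3](/c1ccccc1)[CH:5]=[S:1]` would go to the sulfur-carbon bond at the saturated ring carbon. As drawn, from left to right, this step is a six-electron ring opening of a 2H-thiopyran, in which the bond from sulfur to the saturated ring carbon breaks, to an open-chain thiocarbonyl compound with a cis middle double bond.

The drawn structures give the frame. The ring of the reactant holds six atoms: S1, C5, C3, C9, C2 and C7. S1 is joined to C5 and to C7. C7 is the saturated ring carbon and carries two methyl groups, and C3 carries the phenyl group. The ring double bonds are C2-C9 and C3-C5. On the way to the product S1-C7 breaks. C7-C2, C9-C3 and S1-C5 each rise to a double bond, while C2-C9 and C3-C5 each drop to a single bond. The open chain of the product runs from the carbon with the two methyl groups through C2, C9 and C3 to C5, and it ends at sulfur. The methyl groups and the phenyl group stay on the atoms that bear them in the ring. The drawing leaves open how high the path climbs and where along it the saddle point lies.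

The forecaster reasoned that the bond from sulfur to C7 should be weak already, because it ran to a tertiary carbon. The forecaster expected sulfur to take negative character in the cleavage and C7 to take positive character. The two methyl groups should stabilise that positive character, and they should also stabilise the double bond forming at C7. The phenyl group on C3 was thought to stabilise the delocalised transition state somewhat, since it would join the conjugated system of the product. Against these effects, the forecaster judged the thiocarbonyl group to be a poor double bond next to the ring double bond it would replace. It reasoned that the product would not be strongly stabilised. From this balance of effects the forecaster inferred a single figure for the barrier. The forecaster pictured a pericyclic transition state in which bond rupture would be the main event. It expected residual overlap across the stretched sulfur-carbon bond, and it guessed a definite length for that bond. The forecaster concluded that a product without strong stabilisation should give a central transition state.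

Now the calculation, beginning with the overall form of the path. The path has a single stage. The optimised structures have an S1-C7 distance of 1.86 Å at the reactant end of the path and an S1-C7 distance of 2.67 Å at the transition state. The forecast of 2.40 Å for S1-C7 was 0.27 Å too short.

The next question concerns the ring as a whole. The charges are IAO charges and the bond orders are of Wiberg's kind, in the IAO basis, at B3LYP-D3(BJ)/def2-SVP. Of the bond to sulfur, the computed saddle point keeps an S1-C7 bond order of 0.26 at the transition state. S1-C7 stands at 76% of its change in bond order. Around the ring the same structure has an S1-C5 bond order of 1.58, a C7-C2 bond order of 1.47 and a C9-C3 bond order of 1.39. Beside these stand a C2-C9 bond order of 1.37 and a C3-C5 bond order of 1.31. The blind forecast that the transition state would be central does not hold: the transition state is late.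

The energies come next. Energies are given in free energy (harmonic, 1 atm) at ωB97M-V/def2-TZVP//B3LYP-D3(BJ)/def2-SVP in the gas phase and a barrier is counted from the minimum at the reactant end of the path, unless something else is named. For the overall step the calculation has a reaction energy that comes to 22.8 kcal/mol in free energy (harmonic, 1 atm) between the minima at the two ends of the path at ωB97M-V/def2-TZVP//B3LYP-D3(BJ)/def2-SVP in the gas phase. Two continuum treatments test what a surrounding medium does to the climb. The barrier, counted from the reactant at its lowest located minimum, moves by 0.3 kcal/mol on the way from the gas phase into the SMD (solvation model based on density) continuum model of toluene, at B3LYP-D3(BJ)/def2-SVP, in electronic energy: the two values count as about the same. In the second treatment, the barrier, counted from the reactant at its lowest located minimum, moves by 0.4 kcal/mol on the way from the gas phase into the SMD (solvation model based on density) continuum model of acetonitrile, at B3LYP-D3(BJ)/def2-SVP, in electronic energy: the two values count as about the same.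

Last comes the height of the saddle point itself. One set of structures, the saddle point and the minima on both sides as optimised at B3LYP-D3(BJ)/def2-SVP, gives a barrier in free energy (harmonic, 1 atm) above the minimum at the reactant end of the path in the gas phase of 22.0 kcal/mol at B3LYP-D3(BJ)/def2-SVP, 21.3 kcal/mol at B3LYP-D3(BJ)/6-31G(d), 27.8 kcal/mol at M06-2X/6-311+G(d,p), 26.1 kcal/mol at PBE0-D3(BJ)/def2-SVP and 30.2 kcal/mol at ωB97M-V/def2-TZVP. The blind forecast of 29.0 kcal/mol for the barrier in free energy (harmonic, 1 atm) above the minimum at the reactant end of the path at ωB97M-V/def2-TZVP//B3LYP-D3(BJ)/def2-SVP in the gas phase was 1.2 kcal/mol too low, which counts as a hit.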